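A forecaster working blind saw the two structures, the bonds that change, the level of theory and the medium, and it saw no number from the calculation. Three questions lay open to it: how high the barrier stands, how long the two new bonds are at the transition state, and where that point lies along the path.

The reaction as drawn is `COc1cccc([C:5]#[N+:8][O-:3])c1.C[C:6]#[C:2]Br>>COc1cccc(-[c:5]2[n:8][o:3][c:6](C)[c:2]2Br)c1`. As drawn, from left to right, this step is a 1,3-dipolar cycloaddition of a nitrile oxide to an alkyne. Partner A is `COc1cccc([C:5]#[N+:8][O-:3])c1`, which bears O3, C5 and N8, and partner B is `C[C:6]#[C:2]Br`, which bears C2 and C6. In partner A, C5 carries a benzene ring with a methoxy group in the meta position, and a triple bond joins C5 to N8, which bears O3. In partner B, the triple bond C2-C6 has bromine on C2 and a methyl group on C6. Two bonds form, C5-C2 and O3-C6, and the atoms C5, N8, O3, C6 and C2 make up a ring of five in the product.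

The forecaster reasoned that the methoxyphenyl group would only weakly perturb the dipole. It expected the methyl and bromine substituents to polarize the alkyne and lower the barrier somewhat, and it expected the bromine to add resistance at C2. From these opposing effects the forecaster inferred one figure for the barrier. The forecaster mistook the carbon end of the dipole for the more nucleophilic terminus, which in a nitrile oxide is the oxygen, and reasoned that the bromine-bearing carbon was the more electrophilic partner. It expected C5-C2 to be the shorter contact at the transition state and O3-C6 the longer one. The forecaster judged that the strong release of energy on forming the product ring should place the transition state early, with both new bonds still long.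

The optimised transition state has a single imaginary frequency of 426i cm-1. Its geometry places C5-C2 at 2.29 Å at the transition state. On this carbon-carbon contact, the forecast of 2.20 Å for C5-C2 came out 0.09 Å too short, which counts as a hit. On the oxygen side the structure shows O3-C6 at 2.30 Å. The forecast of 2.50 Å for O3-C6 came out 0.20 Å too long. For scale, the path ends with C5-C2 at 1.44 Å at the product end of the path and O3-C6 at 1.34 Å.

Charges are IAO charges and bond orders are Wiberg bond orders in the IAO basis, at B3LYP-D3(BJ)/def2-SVP. How far have the two new bonds come at the transition state? The structure shows a C5-C2 bond order of 0.24 at the transition state and an O3-C6 bond order of 0.20. The bonds already present in the partners stand at an N8-O3 bond order of 1.41, a C5-N8 bond order of 2.11 and a C2-C6 bond order of 2.51. Measured along their own change, C5-C2 has made 20% of its change in bond order, and O3-C6 has made 17% of its change in bond order. At the transition state, C5-C2 and O3-C6 are about equally far along. On average the two forming bonds stand at 19% of their change in bond order at the transition state. As to the position of this point on the path, the blind forecast that the transition state would be early holds: this is an early transition state. Along the path the bonds change in one stage. Between the two molecules, partner A has given up 0.03 e of charge at the transition state, and partner B has taken up 0.03 e of charge at the transition state.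

The energies come next; here the level is ωB97M-V/def2-TZVP//B3LYP-D3(BJ)/def2-SVP in the gas phase, energies are told in electronic energy and a barrier is measured from the separated molecules, save where something else is named. Among the frontier orbitals, the gap from the HOMO of partner B to the LUMO of partner A at B3LYP-D3(BJ)/def2-SVP, 5.5 eV, is smaller than the gap from the HOMO of partner A to the LUMO of partner B at B3LYP-D3(BJ)/def2-SVP, 6.6 eV. Bringing the partners into their shapes at the transition state has a price: the electronic distortion energy of partner A at B3LYP-D3(BJ)/def2-SVP in the gas phase, 16.3 kcal/mol, is larger than that of partner B, 10.1 kcal/mol. The contact between them contributes an electronic interaction energy of -14.9 kcal/mol between the two distorted partners at the transition state at B3LYP-D3(BJ)/def2-SVP in the gas phase. The 16.3 kcal/mol of electronic energy to distort partner A, the 10.1 kcal/mol of electronic energy to distort partner B and the electronic interaction energy of -14.9 kcal/mol between them add up to the barrier of 11.5 kcal/mol in electronic energy above the separated molecules at B3LYP-D3(BJ)/def2-SVP in the gas phase. Over the whole step the calculation gives a -87.3 kcal/mol reaction energy in electronic energy between the separate, relaxed molecules of the two sides at ωB97M-V/def2-TZVP//B3LYP-D3(BJ)/def2-SVP in the gas phase. The final figure for the climb is a 15.5 kcal/mol barrier in electronic energy above the separated molecules at ωB97M-V/def2-TZVP//B3LYP-D3(BJ)/def2-SVP in the gas phase. The blind forecast of 14.0 kcal/mol for the barrier in electronic energy above the separated molecules at ωB97M-V/def2-TZVP//B3LYP-D3(BJ)/def2-SVP in the gas phase came out 1.5 kcal/mol too low, which counts as a hit.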